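`Cl[C:4]#[N+:9][O-:7].COC(=O)[C:3]1=[CH:6]C(=O)C=CC1=O`

Look at the carbon C3 in these five quinones: it carries the group that varies, while its partner across the ring double bond, C6, carries a hydrogen. Each of the two is also bonded to a ring carbonyl carbon. The other reactant is the same every time, `[O-:7][N+:9]#[C:4]Cl`, a short chain in which C4 bears a chlorine and is joined through N9 to O7. Here is the methoxycarbonyl member with its labels, as an example for all five: `Cl[C:4]#[N+:9][O-:7].COC(=O)[C:3]1=[CH:6]C(=O)C=CC1=O>>COC(=O)[C@@:3]12C(=O)C=CC(=O)[C@@H:6]1[O:7][N:9]=[C:4]2Cl`.

Which bonds must form? Two of them: C4-C3 and O7-C6. At the same stroke C3-C6 drops to a single bond, and the triple bond drawn for C4-N9 ends as a double bond in the product. The reacting atoms C3, C6, O7, N9 and C4 make up a ring of five atoms at the transition state.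

What differs from member to member? Only the group on C3, which means the change sits directly on a reacting atom. You can sort the members into two groups. The methoxycarbonyl and acetyl members attach a carbonyl carbon to C3. The bromo, chloro and fluoro members attach a halogen to C3.

What would you expect from the structures alone? The forecaster reasoned that the reaction would hinge chiefly on how well the filled orbital of the chlorine-bearing partner could donate into the empty orbital of the alkene. The forecaster argued that the acetyl and methoxycarbonyl groups would pull electron density out of the double bond and ease attack of C4 on C3, probably mistaking the polarity, since an acceptor on C3 mainly eases attack of the nucleophilic end, O7, on C6. It reasoned that the ketone would be the stronger acceptor because the ester's alkoxy oxygen would donate back into its own carbonyl. The acetyl member should then sit lowest, with the methoxycarbonyl member just above it. The forecaster thought that the halogens would push lone-pair density back into the double bond, and that fluorine would donate most strongly. That donation should raise the empty orbital of the alkene, so the fluoro member should have the highest barrier. The forecaster judged that chlorine would donate less and bromine still less. It expected that bromo would come below chloro, and that both would come above the two carbonyl-bearing members and below fluoro.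

How high are the barriers, then? Energies are given in electronic energy at ωB97M-V/def2-TZVP//B3LYP-D3(BJ)/def2-SVP in the gas phase, unless something else is named, and a barrier is counted from the separated molecules. For the five members side by side, the blind forecast that the barriers would rise in the order the acetyl member, the methoxycarbonyl member, the bromo member, the chloro member and the fluoro member holds as far as the calculation tells them apart: in rising order of the barrier in electronic energy above the separated molecules at ωB97M-V/def2-TZVP//B3LYP-D3(BJ)/def2-SVP in the gas phase: the acetyl member, 4.6 kcal/mol, and the methoxycarbonyl member, 5.4 kcal/mol, about the same; the bromo member, 8.2 kcal/mol, and the chloro member, 8.9 kcal/mol, about the same; the fluoro member, 10.1 kcal/mol. The whole spread comes to a range of 5.5 kcal/mol between the lowest and the highest value of the barrier in electronic energy above the separated molecules at ωB97M-V/def2-TZVP//B3LYP-D3(BJ)/def2-SVP in the gas phase in the series.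

Now step inside the transition states. By bond order is meant the Wiberg bond order in the IAO basis, at B3LYP-D3(BJ)/def2-SVP. Where do these saddle points sit on the path? The transition state is early in all five members. Take the fluoro member and look at its two new bonds: C4-C3 has covered 30% of the way to its product bond order at the transition state of the fluoro member, and O7-C6 has covered 24% of the way to its product bond order. Put the acetyl member next to it: C4-C3 has covered 24% of the way to its product bond order at the transition state of the acetyl member, and O7-C6 has covered 26% of the way to its product bond order. O7-C6 and C4-C3 are about equally far along at the transition state of the acetyl member.

How evenly do the bonds change across the series? The two carbonyl-bearing members come with a synchronicity of 0.99 at the transition state of the methoxycarbonyl member and a synchronicity of 0.96 at the transition state of the acetyl member. Among the three halogen members you meet a synchronicity of 0.94 at the transition state of the bromo member, a synchronicity of 0.93 at the transition state of the chloro member and a synchronicity of 0.89 at the transition state of the fluoro member.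

Now the reaction energies. In rising order of the reaction energy in electronic energy between the separate, relaxed molecules of the two sides at ωB97M-V/def2-TZVP//B3LYP-D3(BJ)/def2-SVP in the gas phase: the methoxycarbonyl member, -51.1 kcal/mol, and the acetyl member, -50.3 kcal/mol, about the same; the bromo member, -47.3 kcal/mol, and the fluoro member, -46.6 kcal/mol, and the chloro member, -46.3 kcal/mol, about the same. Does the reaction energy go along with the barrier here? Among the five members, in every pair that differs in both, the lower barrier in electronic energy above the separated molecules at ωB97M-V/def2-TZVP//B3LYP-D3(BJ)/def2-SVP in the gas phase goes with the lower reaction energy between the separate, relaxed molecules of the two sides; in two further pairs the barrier differs though the reaction energy does not.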